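`C[C:4](C#N)([CH3:5])[CH2:6][OH:9]`

I start with what is drawn. C4 is a quaternary carbon. It bears a methyl group, a cyano group, C5 and C6. C5 is a second methyl carbon, and H5 is one of its hydrogens. C6 is a methylene carbon that carries the hydroxyl group, with O9 and its hydrogen H9. That is everything around the reacting atoms.

I write the step out: `C[C:4](C#N)([CH3:5])[CH2:6][OH:9]>>C[C:4](C#N)=[CH2:5].[O:9]=[CH2:6].[H][H]`. On the right stand three molecules.

Now I count what changes. H5-H9 forms. C5-H5, C4-C6 and O9-H9 break. C4-C5 rises to a double bond. C6-O9 rises to a double bond as well. That makes three bonds lost and one new bond, plus the two double bonds. The reacting atoms H9, O9, C6, C4, C5 and H5 form a ring of six atoms at the transition state. I commit to that list.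

I take up the forecaster's reasoning next, ahead of any number. The forecaster argued that breaking the carbon-carbon bond and the oxygen-hydrogen bond in one motion would be only partly repaid by the new double bonds and the dihydrogen. The forecaster expected the cyano group to help, with the new double bond conjugated to it. The forecaster judged the barrier to be costly even so.

The sequence came next. The forecaster reasoned that C5-H5 would change before O9-H9, because that bond should be the weaker one. Its hydrogen should leave as a hydride-like partner for the hydroxyl hydrogen to capture. The transition state should sit near the middle of the path, with all bonds partly formed and partly broken. The path should run in one stage with no intermediate.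

Now I go to the calculation. I fix the convention first: energies are given in electronic energy at B3LYP-D3(BJ)/def2-SVP in the gas phase, unless something else is named, and a barrier is counted from the minimum at the reactant end of the path. I fix one more thing: the bond orders are of Wiberg's kind, in the IAO basis.

I pick four bonds to watch: the new bond H5-H9 and the three that break. I stop at one point on the climb and read where those atoms stand. At 24% of the stretch of the path in which the bonds change the electronic energy at B3LYP-D3(BJ)/def2-SVP in the gas phase is 39.8 kcal/mol above the minimum at the reactant end of the path, with H5-H9 at 1.54 Å (bond order 0.02), C5-H5 at 1.10 Å (0.92), C4-C6 at 2.17 Å (0.70), O9-H9 at 0.99 Å (0.82).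

Now the top of the climb. How high is it? The calculation finds a barrier in electronic energy above the minimum at the reactant end of the path at B3LYP-D3(BJ)/def2-SVP in the gas phase that comes to 80.9 kcal/mol. Alongside it comes a barrier in electronic energy above the minimum at the reactant end of the path at ωB97M-V/def2-TZVP//B3LYP-D3(BJ)/def2-SVP in the gas phase that comes to 92.0 kcal/mol. The blind forecast of 72.0 kcal/mol for the barrier in electronic energy above the minimum at the reactant end of the path at B3LYP-D3(BJ)/def2-SVP in the gas phase lies 8.9 kcal/mol under the calculated value.

Where does the transition state lie? The transition state lies at 62% of the stretch of the path in which the bonds change. The blind forecast that the transition state would be central does not hold: judged by how far the bond changes have come, the transition state is late.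

I move on to the sequence. Do O9-H9 and C5-H5 move one after the other? I take each bond's midpoint in turn. O9-H9 is half changed at 56% of the stretch of the path in which the bonds change. C5-H5 is half changed at 56% of that stretch. At the saddle point itself, O9-H9 and C5-H5 are about equally far along at the transition state. As for the sequence, the blind forecast that C5-H5 would change before O9-H9 along the path does not hold: along the path O9-H9 and C5-H5 change together.

I note the midpoints of the other two bonds as well. C4-C6 is half changed at 51% of the stretch of the path in which the bonds change. H5-H9 is half changed at 61% of that stretch.

And the overall course of the path? The blind forecast that the path would run in one stage holds: along the path the bonds change in one stage.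

One more stop remains, past the saddle point. The same four bonds are what I check there. At 76% of the stretch of the path in which the bonds change the electronic energy at B3LYP-D3(BJ)/def2-SVP in the gas phase is 76.6 kcal/mol above the minimum at the reactant end of the path, with H5-H9 at 0.80 Å (bond order 0.77), C5-H5 at 1.75 Å (0.14), C4-C6 at 2.43 Å (0.13), O9-H9 at 1.58 Å (0.13).

The point at 76% of that stretch is not the path's end: its energy stands 29.7 kcal/mol above the minimum at the product end of the path. The step comes with a 46.9 kcal/mol reaction energy in electronic energy between the minima at the two ends of the path at B3LYP-D3(BJ)/def2-SVP in the gas phase.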